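`C[N+:1](=[CH2:8])[N-:7]C(=O)C(F)(F)F.CCOC(=O)[C:2]#[CH:9]`

Which bonds must be made and which broken among the atoms C8, C2, N7 and C9? Read them off the reaction as drawn: `C[N+:1](=[CH2:8])[N-:7]C(=O)C(F)(F)F.CCOC(=O)[C:2]#[CH:9]>>CCOC(=O)[C:2]1=[CH:9][N:7](C(=O)C(F)(F)F)[N:1](C)[CH2:8]1`. As drawn, from left to right, this step is a 1,3-dipolar cycloaddition of an azomethine imine to an alkyne.

What do you have on the left? The azomethine imine comes as an open chain of three atoms, C8, N1 and N7. C8 is a methylene end, joined by a double bond to N1. N1 bears a methyl group and the formal positive charge. N7, joined to N1 by a single bond, bears the formal negative charge and a trifluoroacetyl group. And the alkyne? Its triple bond runs between C2 and C9; C2 bears an ethyl ester group, and C9 bears one hydrogen.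

Now look at what you must make. Two bonds form: C8-C2 links the methylene end to the ester-bearing carbon, and N7-C9 links the acylated nitrogen to the carbon with the hydrogen. What must give way for that? No atom leaves its partner here: C8-N1 drops to a single bond, and C2-C9 drops from a triple to a double bond. What about the formal charges? Neither remains in the product, where N1 and N7 are both neutral. And what shape do you end up with? A ring of five atoms, running C2, C9, N7, N1, C8.

Every barrier here is an electronic energy at B3LYP-D3(BJ)/def2-SVP; each barrier stands above the separated molecules; a solvent model enters by single points alone, on the geometries optimised in the gas phase. For this step a barrier of 2.2 kcal/mol in the gas phase stands beside one of 4.3 kcal/mol in a conductor-like polarizable continuum model of toluene; that makes a shift of +2.1 kcal/mol. Across the 187 steps counted in this class, the same change of medium shifts the barrier by +1.7 kcal/mol in the median, and by +1.0 kcal/mol to +3.0 kcal/mol in eight of ten; this step is one of the counted; it lies within that span. Where a further step of this class comes in, the barrier in the gas phase plus 1.7 kcal/mol serves as the estimate of the one in the conductor-like model of toluene, plus or minus 1.3 kcal/mol (so far does the span reach from its median); the margin tells how well the one medium's barrier can stand in for the other's, nothing on the continuum model's accuracy; with 1.3 kcal/mol of margin on 1.7 kcal/mol, eight cases of ten share the sign of the shift, while its size runs from +1.0 kcal/mol to +3.0 kcal/mol. With this step's own numbers the rule reads 2.2 kcal/mol plus 1.7 kcal/mol, or 3.9 kcal/mol; computed in the conductor-like model of toluene, the barrier is 4.3 kcal/mol; the two lie 0.4 kcal/mol apart, inside the margin; had nothing been added, 2.1 kcal/mol would lie between the two.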